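`O=[C:1]=[C:9](F)F.FC(F)(F)[C:2]#[CH:5]>>O=[C:1]1[C:9](F)(F)[C:2](C(F)(F)F)=[CH:5]1`

`O=[C:1]=[C:9](F)F.CO[C:2]#[CH:5]>>CO[C:2]1=[CH:5][C:1](=O)[C:9]1(F)F`

One class holds both reactions shown: taken from left to right as drawn, either one is a [2+2] cycloaddition of a ketene with an alkyne to a cyclobutenone.

The trifluoromethyl member and the methoxy member have the same ketene on the left-hand side, in which C1 is the carbon double-bonded to oxygen and to C9, and C9 bears two fluorine atoms. Beside the ketene, each reaction has an alkyne whose triple bond joins C2 to C5, with hydrogen on C5. The right-hand side of each reaction is one molecule, a cyclobutenone, whose ring has four members. That ring is made up of C1, C9, C2 and C5. Two bonds stand there that the left-hand side lacks: C9-C2 forms and C1-C5 forms, and these close the ring. No bond is gone outright. C9-C1 drops to a single bond, and C5-C2, triple on the left-hand side, stands as the ring's double bond on the right-hand side. The one group changed from one member to the other stands on C2: a trifluoromethyl group, attached through its carbon, in the trifluoromethyl member, and a methoxy group, attached through its oxygen, in the methoxy member. It sits on an atom whose bonds change, on both sides: on the left-hand side at one end of the triple bond, on the right-hand side on the ring atom bonded to C9 and C5.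

Both reaction energies are defined alike: the difference between the separate, relaxed molecules of the two sides, with the left-hand side subtracted; reactants and products keep their gas-phase structures, and the solvent model is applied to these in a single-point calculation; the reaction energies compared are electronic ones, from the single level B3LYP-D3(BJ)/def2-SVP; a difference of 1.0 kcal/mol or less is too close to call; above that, the lower reaction energy is the more negative or less positive one. In the gas phase, -73.4 kcal/mol is computed as the reaction energy of the trifluoromethyl member, -86.3 kcal/mol as that of the methoxy member: a difference of 12.9 kcal/mol, and the methoxy member lies lower. The trifluoromethyl member has a reaction energy of -74.4 kcal/mol in a conductor-like polarizable continuum model of acetonitrile, the methoxy member one of -87.4 kcal/mol: the methoxy member is lower in reaction energy by 13.0 kcal/mol. Run the methoxy member's reaction forwards and the trifluoromethyl member's backwards, on paper: the energy of that exchange is the methoxy member's reaction energy less the trifluoromethyl member's. From the gas phase to the conductor-like model of acetonitrile, -1.0 kcal/mol is the shift of the trifluoromethyl member's reaction energy and -1.1 kcal/mol that of the methoxy member's; with its sign, the difference is -12.9 kcal/mol before and -13.0 kcal/mol after the change, 0.1 kcal/mol apart. From 55 reactions of this class 63 pairs were formed and counted: by size, reaction energies shift by 0.8 kcal/mol in the median and differences change by 0.6 kcal/mol; eight in ten differences change by no more than 1.8 kcal/mol; a lower member is named in the gas phase in 57 pairs; in the conductor-like model of acetonitrile that member stays lower in 54, gives way in none, and the call is too close in 3; this pair was itself counted. For one more pair from the class, take the difference in the conductor-like model of acetonitrile to be its value in the gas phase: within 1.8 kcal/mol of that value eight times out of ten; the ranking is kept in 54 of 57 ranked pairs; for a single reaction energy the median shift is 0.8 kcal/mol, above the difference's 0.6 kcal/mol yet under two times that; whether the continuum model is right in itself, these counts do not say. This pair: a change of 0.1 kcal/mol in the difference, within the 1.8 kcal/mol that covers eight pairs in ten; the ranking is the same both times: the methoxy member lies lower in the gas phase and in the conductor-like model of acetonitrile.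

How often such an estimate holds was counted on some computed cases of the class; for further cases it may hold less often.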